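`Clc1ccc([N:2]=[N+:5]=[N-:7])cc1.CO[C:4](C)=[CH2:1]`

The question is how high the barrier of one azide cycloaddition stands for five alkenes that differ in the group on C4, and which other quantity changes from member to member.

The azide is the same throughout: in `[N-:7]=[N+:5]=[N:2]c1ccc(Cl)cc1`, N2 bears the chlorophenyl ring, N5 is the central nitrogen and N7 is the terminal one. In every alkene, C1 is a bare methylene end, and C4 bears a methyl group and the group that varies. The methoxy member starts from `C=C(C)OC` and runs as `Clc1ccc([N:2]=[N+:5]=[N-:7])cc1.CO[C:4](C)=[CH2:1]>>CO[C@:4]1(C)[N:7]=[N:5][N:2](c2ccc(Cl)cc2)[CH2:1]1`. Two bonds form, N2-C1 and N7-C4, and the reacting atoms make a ring of five atoms at the transition state. C1-C4 drops to a single bond, and so does N2-N5.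

The varying group therefore sits directly on a carbon that takes up a new bond, and one bond away from C1. The methoxy group puts an oxygen on C4. In `[CH2:1]=[C:4](C)NC(C)=O`, the acetamido member, a nitrogen stands there, and that nitrogen also carries a hydrogen and an acetyl group. The ethoxy member, `[CH2:1]=[C:4](C)OCC`, again has an oxygen on C4. In `[CH2:1]=[C:4](C)C(C)=O`, the acetyl member, C4 is bonded to a carbon that is doubly bonded to oxygen. In `[CH2:1]=[C:4](C)S(C)(=O)=O`, the methylsulfonyl member, C4 is bonded to a sulfur with two oxygens and a methyl group. The members thus form two groups as drawn: oxygen or nitrogen on C4, or a carbon or sulfur doubly bonded to oxygen.

From the structures alone, the forecaster reasoned that the acetyl and methylsulfonyl groups would pull density out of the double bond and make C4 electrophilic (a mistake, as such groups make the far carbon, C1, the electrophilic end), so these two should have the lowest barriers. The forecaster judged that the conjugated, compact acetyl group should come lowest. The forecaster argued that the tetrahedral sulfonyl group could not conjugate, so it should come second. The forecaster expected the three remaining groups to push density toward C1, and it reasoned that this mismatch would raise the barrier. The forecaster thought that the acetamido group would be the weakest of these donors because its nitrogen lone pair would be shared with the carbonyl, so it should come third. The forecaster guessed that methoxy and ethoxy would be nearly equal, with ethoxy highest because the ethyl group should donate marginally more.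

One convention comes before the numbers: unless the sentence names something else, read every energy as electronic energy at ωB97M-V/def2-TZVP on geometries from B3LYP-D3(BJ)/def2-SVP in the gas phase and every barrier as measured from the complex of the two partners. On the sequence of barriers, the blind forecast that the barriers would rise in the order the acetyl member, the methylsulfonyl member, the acetamido member, the methoxy member and the ethoxy member holds as far as the calculation tells them apart: in rising order of the barrier in electronic energy above the complex of the two partners at ωB97M-V/def2-TZVP//B3LYP-D3(BJ)/def2-SVP in the gas phase: the acetyl member, 22.4 kcal/mol, and the methylsulfonyl member, 22.8 kcal/mol, about the same; the acetamido member, 27.1 kcal/mol, and the methoxy member, 27.4 kcal/mol, and the ethoxy member, 27.7 kcal/mol, about the same. The calculation gives a range of 5.3 kcal/mol between the lowest and the highest value of the barrier in electronic energy above the complex of the two partners at ωB97M-V/def2-TZVP//B3LYP-D3(BJ)/def2-SVP in the gas phase in the series.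

Now the reaction energy. In rising order of the reaction energy in electronic energy between the minima at the two ends of the path at ωB97M-V/def2-TZVP//B3LYP-D3(BJ)/def2-SVP in the gas phase: the methoxy member, -27.5 kcal/mol, and the ethoxy member, -27.1 kcal/mol, and the methylsulfonyl member, -27.1 kcal/mol, about the same; the acetyl member, -25.7 kcal/mol, and the acetamido member, -25.0 kcal/mol, about the same.

Next comes the distance across which N7-C4 closes. In rising order of the length of N7-C4 at the transition state: the acetamido member, 2.17 Å, and the ethoxy member, 2.18 Å, and the methoxy member, 2.18 Å, and the methylsulfonyl member, 2.18 Å, about the same; the acetyl member, 2.24 Å.

Within a single member, the two new bonds can be set side by side. For the acetyl group, N7-C4 at the transition state of the acetyl member, 2.24 Å, is longer than N2-C1, 2.08 Å. For the methoxy group, N2-C1 at the transition state of the methoxy member, 2.14 Å, is shorter than N7-C4, 2.18 Å.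

How far each bond has come is the remaining question, and by bond order is meant the Wiberg bond order in the IAO basis, at B3LYP-D3(BJ)/def2-SVP. N2-C1 has covered 34% of the way to its product bond order at the transition state of the methoxy member, and N7-C4 has covered 34% of the way to its product bond order. N2-C1 has covered 38% of the way to its product bond order at the transition state of the acetyl member, and N7-C4 has covered 31% of the way to its product bond order. N2-C1 has covered 36% of the way to its product bond order at the transition state of the methylsulfonyl member, and N7-C4 has covered 33% of the way to its product bond order. By the calculation's reckoning, at the transition state of the methylsulfonyl member, N2-C1 and N7-C4 are about equally far along. As for the place of the saddle point on the path, the transition state is early in all five members.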